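The first thought on seeing `O=C[C:2]([CH2:5][CH2:8][CH:4]=[CH2:6])=[CH2:1]>>O=C[C:2](=[CH2:5])[CH2:1][CH2:6][CH:4]=[CH2:8]` would be that both sides are the same molecule with its labels permuted. The step drawn here, read from left to right, is a Cope rearrangement. The aldehyde group stands on C2, and C2 is joined to both C1 and C5. In the reactant, C1 is the methylene end of the double bond to C2, while C5 is linked through C8 to C4, which carries the double bond to C6. As drawn, C8-C5 breaks and C6-C1 forms. C4-C8 and C5-C2 each rise to a double bond, while C6-C4 and C2-C1 each drop to a single bond.

The forecaster reasoned that the aldehyde group would stand equally close to C1 and C5 in the cyclic transition state. The forming and breaking bonds should then have nearly identical lengths, and the transition state should lie centrally between reactant and product. The forecaster expected a conjugating group on the central carbon of an allyl unit to stabilize radical character at that position. It reasoned that this should give the transition state a tighter, more bond-forming character, with both partial bonds shortened and the barrier lowered somewhat. The forecaster thought that a boat arrangement would force the two allyl fragments to stack face to face, with eclipsing interactions and repulsive overlap between their central carbons. That penalty should keep the barrier of the unsubstituted parent high, and the aldehyde should trim the estimate for that parent. The forecaster inferred that both partial bonds would be stretched to the same extent and slightly tightened by the aldehyde.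

The optimised transition state has a single imaginary frequency of 518i cm-1. Its reacting atoms form a ring of six atoms, lying roughly as in the boat form of cyclohexane. For the bond that forms, the optimised structures give a C6-C1 distance of 1.55 Å at the product end of the path and a C6-C1 distance of 2.12 Å at the transition state. The forecast of 2.05 Å for C6-C1 is 0.07 Å shorter than the calculated value and counts as a hit. For the bond that breaks, the corresponding structures give a C8-C5 distance of 1.55 Å at the reactant end of the path and a C8-C5 distance of 2.16 Å at the transition state. The forecast of 2.05 Å for C8-C5 is 0.11 Å shorter than the calculated value and counts as a hit. Set side by side, C8-C5 at the transition state, 2.16 Å, is longer than C6-C1, 2.12 Å. The motion across the saddle point involves both bonds: of the stretching of the two forming and breaking bonds in the imaginary mode, C6-C1 makes up 50%, and of the stretching of the two forming and breaking bonds in the imaginary mode, C8-C5 makes up 50%.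

The next question is how far each bond has changed. For this comparison, by bond order is meant the Wiberg bond order in the IAO basis, by charge the IAO charge, at B3LYP-D3(BJ)/def2-SVP. The two bonds drawn as forming and breaking appear as C6-C1 with a bond order of 0.46 at the transition state and C8-C5 with a bond order of 0.43. On the side of C4, the calculation has C4-C8 with a bond order of 1.47 and C6-C4 with a bond order of 1.43. On the side of C2, which bears the aldehyde group, it has C5-C2 with a bond order of 1.40 and C2-C1 with a bond order of 1.37. In terms of progress, C6-C1 has made 47% of its change in bond order, and C8-C5 has made 56% of its change in bond order. The two forming and breaking bonds have made 52% of their change in bond order on average, with a synchronicity of 0.91 at the transition state. The blind forecast that the transition state would be central holds: this is a central transition state. The path has a single stage.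

The last question is how high the step climbs. The level is ωB97M-V/def2-TZVP//B3LYP-D3(BJ)/def2-SVP in the gas phase and the energies are given in electronic energy, unless something else is named; a barrier is counted from the reactant at its lowest located minimum. Both sides of the step are the same molecule as drawn. The two relaxed structures give a reaction energy in electronic energy between the separate, relaxed molecules of the two sides at ωB97M-V/def2-TZVP//B3LYP-D3(BJ)/def2-SVP in the gas phase that comes to 0.0 kcal/mol. The calculation places the transition state at a barrier of 45.4 kcal/mol in electronic energy above the reactant at its lowest located minimum at ωB97M-V/def2-TZVP//B3LYP-D3(BJ)/def2-SVP in the gas phase. The blind forecast of 38.0 kcal/mol for the barrier in electronic energy above the reactant at its lowest located minimum at ωB97M-V/def2-TZVP//B3LYP-D3(BJ)/def2-SVP in the gas phase lies 7.4 kcal/mol under the calculated value.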